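In the reaction `Fc1cccc([C@@H:4]2[CH:7]=[C:5](C(F)(F)F)[O:8]2)c1>>Fc1cccc(/[CH:4]=[CH:7]/[C:5](C(F)(F)F)=[O:8])c1`, the saturated ring carbon C4 carries one hydrogen and a phenyl ring with a fluorine in the meta position. Its neighbour C7 carries one hydrogen and is joined by the drawn double bond to C5, which carries a trifluoromethyl group. O8 carries no group and links C5 back to C4. The aryl ring and the trifluoromethyl group stand on the two ring carbons that flank O8. The reactant is a neutral molecule with a ring of four atoms, three carbons and one oxygen. Its stereocentre is C4, drawn as a single enantiomer. One bond of the ring breaks: O8-C4 breaks, the ring opens to a chain, and the stereocentre at C4 is lost. O8-C5 rises to a double bond, which makes C5 a ketone carbon bearing O8 as its carbonyl oxygen. C5-C7 drops to a single bond. C7-C4 rises to a double bond, drawn trans, and the product is an open-chain enone with the aryl ring and one hydrogen on C4. A card (the numbers of one class's reactions, counted together) of this reaction's class rests on 54 reactions that we have computed ourselves; each is, as drawn, a four-electron ring opening of a 2H-oxete; these reactions all start from a 2H-oxete with a group at position 2, the saturated carbon, a 3-methyl or 4-methyl-2H-oxete with a group at position 2, a 2-methyl-2H-oxete with a group at position 3 or 4, or a 2H-oxete with a trifluoromethyl group at position 4 and a group at position 2; for each the path counted is the one that forms the new stereogenic double bond in the (E) form. All energies here are electronic, at ωB97M-V/def2-TZVP//B3LYP-D3(BJ)/def2-SVP in the gas phase, and a barrier is measured from the minimum at the reactant end of the path. On the card the middle eight tenths of the barriers run from 15.2 kcal/mol to 27.5 kcal/mol, around a median of 21.2 kcal/mol. The card checks itself: one member is left out and estimated by the median of the rest, and so each in turn; the mean miss is 3.9 kcal/mol, and for 31% of the members the estimate comes within two kcal/mol. The other members' median gives this reaction 21.3 kcal/mol. For this reaction the calculation gives a barrier of 20.0 kcal/mol. The range of eight in ten of the card's barriers has this one inside it. Estimate and calculation lie 1.3 kcal/mol apart, the estimate too high; on the mean the card errs by 3.9 kcal/mol, so this miss is the smaller. At the saddle point, for O8-C4 eight of ten of the card's reactions have 1.96 Å to 2.01 Å, the card estimates 1.98 Å, and the calculation gives 1.98 Å.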